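Groups on the reacting atoms, as drawn in `COc1ccc([C@H:6]2[CH2:7][CH:5]=[N:1]2)cc1>>COc1ccc(/[CH:6]=[N:1]/[CH:5]=[CH2:7])cc1`: C6 carries one hydrogen and an aryl ring, and that aryl ring bears a methoxy group para to C6. C7 next door is a plain methylene with two hydrogens and no substituent. C5 carries one hydrogen. N1 carries no hydrogen and no substituent at all. These four atoms make up a four-membered ring: C6 is bonded to C7 and N1, C7 to C5, and C5 back to N1 through the ring's one double bond. C6 is the one stereocentre of the molecule.

The right-hand side is an open chain. The aryl ring stands on C6, C6 is double-bonded to N1, N1 is single-bonded to C5, and C5 is double-bonded to C7, now a terminal methylene. C6 is no stereocentre there. Every hydrogen stays on its carbon, so reactant and product are isomers and the whole change lies in the ring's bonds.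

Going round the ring bond by bond gives the list. C7-C6 breaks, and that opens the ring. No bond forms between atoms that were apart. C7-C5 rises to a double bond. N1-C6 rises to a double bond. C5-N1 drops to a single bond. So each of the four ring bonds changes, all in the same step, and the aryl ring and the methoxy group keep their bonds as drawn. How high is the saddle point between these two structures?

Energies are electronic, at B3LYP-D3(BJ)/def2-SVP; the barrier is counted from the minimum at the reactant end of the path; each number in a solvent rests on single points at the gas-phase geometries and is set against the gas phase; 0.5 kcal/mol or less counts as about the same. The calculation gives a barrier of 24.6 kcal/mol in the gas phase for this ring opening. In the conductor-like model acetonitrile raises the barrier by 0.5 kcal/mol and toluene raises it by 0.3 kcal/mol: both count as about the same as in the gas phase. In SMD acetonitrile raises the barrier by 1.3 kcal/mol and toluene raises it by 0.9 kcal/mol. The two continuum models part most for acetonitrile: SMD gives a barrier 0.8 kcal/mol higher than the conductor-like model. Charges are IAO charges. The labelled atoms are the ring atoms C6, C7, C5 and N1 as drawn, and at them C7-C6 breaks, C7-C5 and N1-C6 rise to double bonds and C5-N1 drops to a single bond. The labelled atoms bear 0.12 e more charge, whatever its sign, at the transition state than at the reactant end of the path. In every 100 steps computed alike whose labelled atoms bear over 0.10 e more charge, signs aside, at the transition state, acetonitrile in the conductor-like model lowers the barrier in 64, raises it in 16 and leaves it about the same in 20: this step belongs to the 20 with about the same barrier; in SMD acetonitrile raises this step's barrier.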